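On the left of `COC[C@H:2]1[O:4][O:8][O:3][C@@H:6]1C>>C/[CH:6]=[O+:3]/[O-:8].COC[CH:2]=[O:4]`, a methyl group sits on C6 and a methoxymethyl group on C2. As drawn, from left to right, this step is a cycloreversion of a primary ozonide to a carbonyl oxide and a carbonyl compound. Each of these two carbons also carries one hydrogen, and the two are bonded to each other. The five-membered ring of `COC[C@H:2]1[O:4][O:8][O:3][C@@H:6]1C` runs C2, O4, O8, O3, C6 and back to C2, with three oxygens in a row. C6-C2 breaks, and O8-O4 breaks. C2 becomes the aldehyde carbon of `COC[CH:2]=[O:4]`, where O4-C2 is drawn as a double bond and the methylene carbon next to C2 carries the methoxy group. The other fragment is `C/[CH:6]=[O+:3]/[O-:8]`, with C6-O3 drawn as a double bond, a formal positive charge on O3 and a formal negative charge on the end oxygen, O8. Nothing was optimised in a solvent model: the gas-phase geometries are kept, and the energy in such a model is computed on them as they are; as its zero a barrier has the reactant at its lowest located minimum; every barrier here is an electronic energy at B3LYP-D3(BJ)/def2-SVP. This step's barrier stands at 15.8 kcal/mol in the gas phase and at 14.4 kcal/mol in a conductor-like polarizable continuum model of toluene, a shift of -1.4 kcal/mol with the change of medium. Looking at all 32 counted steps of this class, this change of medium moves the barrier by -1.6 kcal/mol in the median; -1.8 kcal/mol to -1.2 kcal/mol covers eight of ten steps; this step, itself counted, lies within that span. As for a further step of this class, the barrier in the conductor-like model of toluene is estimated as the one in the gas phase less 1.6 kcal/mol; the margin on that is 0.4 kcal/mol, the span's greatest distance from the median; the margin speaks of the shift alone and leaves open whether the continuum model is right. For the step at hand, 15.8 kcal/mol less 1.6 kcal/mol gives 14.2 kcal/mol, and the calculation in the conductor-like model of toluene has 14.4 kcal/mol, so that 0.2 kcal/mol lies between the two, inside the margin; had nothing been taken off, 1.4 kcal/mol would lie between the two.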